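`C[C:4]([O:1][CH2:8][C:5](c1ccncc1)=[CH2:7])=[S:3]`

On C4 of the reactant in `C[C:4]([O:1][CH2:8][C:5](c1ccncc1)=[CH2:7])=[S:3]>>C[C:4](=[O:1])[S:3][CH2:7][C:5](c1ccncc1)=[CH2:8]` sits a methyl group, and C5, the middle carbon of the allyl part, carries a pyridine ring, bonded through the ring carbon opposite the nitrogen. The reactant is an ester of thioacetic acid in which C4 holds a double bond to S3 and a single bond to O1. O1 is bonded to the methylene carbon C8, C8 to C5, and C5 holds a double bond to the terminal methylene carbon C7. The six atoms S3, C4, O1, C8, C5 and C7 make up the ring of reacting atoms, which has the chair shape at the saddle point. In this ring the new bond S3-C7 forms and O1-C8 breaks. C4-O1 rises to a double bond and S3-C4 drops to a single bond, while C8-C5 rises to a double bond and C5-C7 drops to a single bond. The product is a thioester: C4 now bears O1 as a carbonyl oxygen, sulfur links C4 to the methylene carbon C7, and C8 is the new terminal methylene carbon.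

The numbers of 34 reactions of our own computing, each, as drawn, a [3,3] rearrangement of an O-allylic thiono compound to the S-allylic thiolo compound, drawn as one step, stand together on a card (a summary in numbers, counted over reactions of one class) of this reaction's class; without exception they start from an O-allyl thionoacetate with a group on the middle carbon of the allyl part; of each the card counts the path that passes through a chair-shaped saddle point. Measured from the minimum at the reactant end of the path, every barrier here is an electronic energy at ωB97M-V/def2-TZVP//B3LYP-D3(BJ)/def2-SVP in the gas phase. 33.3 kcal/mol is the card's median barrier, and 32.5 kcal/mol to 35.9 kcal/mol holds eight of ten of its barriers. Estimating each member by the median of all the others gives a mean absolute error of 1.5 kcal/mol, and 76% of the members come out within two kcal/mol. Left out in its turn, this reaction is given 33.4 kcal/mol. This reaction's calculated barrier is 32.8 kcal/mol. This reaction's barrier falls inside the span of eight of ten of the card's barriers. Estimate and calculation lie 0.6 kcal/mol apart, the estimate too high; on the mean the card errs by 1.5 kcal/mol, so this miss is the smaller. At the saddle point, in eight of ten of the card's reactions S3-C7 measures between 2.55 Å and 2.63 Å; the card's estimate is 2.59 Å, the calculated length 2.56 Å; in eight of ten of the card's reactions O1-C8 measures between 1.88 Å and 1.91 Å; the card's estimate is 1.89 Å, the calculated length 1.88 Å.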